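The reacting centre of `CC(C)(O)[CH:1]([OH:4])[O:9]C` is C1, which carries O4 with its hydrogen H4, O9 with a methyl group, one hydrogen, and a neighbouring carbon bearing two methyl groups and a hydroxyl group. The partner `[CH2:3]=[CH2:6]` offers C3 and C6, the two methylene ends of a double bond, with no other group on either carbon. The reaction as drawn is `[CH2:3]=[CH2:6].CC(C)(O)[CH:1]([OH:4])[O:9]C>>C[O:9][CH2:6][CH3:3].CC(C)(O)[CH:1]=[O:4]`.

Comparing the two sides, C3-H4 and C6-O9 are new bonds, O4-H4 and C1-O9 break, C1-O4 rises to a double bond, and C6-C3 drops to a single bond. H4 thus passes from O4 to C3, and O9 with its methyl group passes from C1 to C6. The reacting atoms form a ring of six atoms at the transition state: C1, O4, H4, C3, C6 and O9. The structures leave open the height of the barrier, the place of the transition state on the path, and the relation among the bond changes.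

In what follows, energies are given in electronic energy at B3LYP-D3(BJ)/def2-SVP in the gas phase, unless something else is named, and a barrier is counted from the complex of the two partners. Throughout, by bond order is meant the Wiberg bond order in the IAO basis.

H4 and O9 are the two atoms that change partners, and for the bonds at these atoms at 26% of the stretch of the path in which the bonds change the electronic energy at B3LYP-D3(BJ)/def2-SVP in the gas phase is 51.3 kcal/mol above the complex of the two partners, with C3-H4 at 1.48 Å (bond order 0.27), C6-O9 at 1.98 Å (0.27), O4-H4 at 1.14 Å (0.56), C1-O9 at 1.67 Å (0.69). Where does the transition state lie? The transition state lies at 32% of the stretch of the path in which the bonds change, and judged by how far the bond changes have come, the transition state is central.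

At the transition state the calculation finds a barrier of 57.0 kcal/mol in electronic energy above the complex of the two partners at B3LYP-D3(BJ)/def2-SVP in the gas phase. Beside it stands a barrier of 62.5 kcal/mol in electronic energy above the complex of the two partners at ωB97M-V/def2-TZVP//B3LYP-D3(BJ)/def2-SVP in the gas phase.

Do the two bonds at O9 change together or one after the other? Along the path C6-O9 and C1-O9 change together. At H4, C3-H4 is half changed at 31% of the stretch of the path in which the bonds change, and O4-H4 is half changed at 30% of that stretch.

Now the four bonds again: C3-H4 and C6-O9 are the new ones, O4-H4 and C1-O9 the ones lost. Across these four, at 99% of the stretch of the path in which the bonds change the electronic energy at B3LYP-D3(BJ)/def2-SVP in the gas phase is 13.6 kcal/mol above the complex of the two partners, with C3-H4 at 1.09 Å (bond order 0.92), C6-O9 at 1.45 Å (0.93), O4-H4 at 1.93 Å (0.03), C1-O9 at 2.24 Å (0.10).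

At 99% of that stretch the path is not yet at its end: the energy there lies 22.0 kcal/mol above the minimum at the product end of the path. The calculation gives a reaction energy of -8.4 kcal/mol in electronic energy between the minima at the two ends of the path at B3LYP-D3(BJ)/def2-SVP in the gas phase.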